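The bonds I have to account for are the ones in `C[N+:1](=[CH2:4])[C-:6](C#N)[C:9](C)=[O:3]>>C[N:1]1[CH2:4][O:3][C:9](C)=[C:6]1C#N`. C4-O3 forms, and it is the one new bond. Nothing drawn breaks outright. Around the new bond, drawn orders change. N1-C4 drops to a single bond. C9-O3 drops to a single bond. C6-C9 rises to a double bond. I walk around the new ring atom by atom: N1, C4, O3, C9, C6, and back to N1. The product `C[C:9]1=[C:6](C#N)[N:1](C)[CH2:4][O:3]1` carries a five-membered ring. The reactant `[CH2:4]=[N+:1](C)[C-:6](C#N)[C:9](C)=[O:3]` carries a formal plus on N1 and a formal minus on C6. The product carries neither charge.

As drawn, from left to right, this step is a ring closure of an acyl azomethine ylide to a 4-oxazoline.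

That much I can read from the drawing. The numbers are still open. How high is the barrier? Does that figure stay put when I change the kind of energy? Does it stay put when I change the level? Where does the step end?

I need a convention before I quote anything. Barriers are counted from the reactant at its lowest located minimum; unless something else is named they are given in electronic energy, in the gas phase, at ωB97M-V/def2-TZVP//B3LYP-D3(BJ)/def2-SVP. The calculation gives a 7.6 kcal/mol barrier in electronic energy above the reactant at its lowest located minimum at ωB97M-V/def2-TZVP//B3LYP-D3(BJ)/def2-SVP in the gas phase. That is my starting figure.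

Now I walk through the kinds of energy, starting from the bare electronic energy. Zero-point energy is the vibrational energy that a molecule retains in its lowest vibrational state. Including it, I get a 7.5 kcal/mol barrier in electronic energy with zero-point energy above the reactant at its lowest located minimum at ωB97M-V/def2-TZVP//B3LYP-D3(BJ)/def2-SVP in the gas phase. Enthalpy comes next, and I write down a 7.1 kcal/mol barrier in enthalpy above the reactant at its lowest located minimum at ωB97M-V/def2-TZVP//B3LYP-D3(BJ)/def2-SVP in the gas phase. Then I move to free energy and take an 8.1 kcal/mol barrier in free energy (harmonic, 1 atm) above the reactant at its lowest located minimum at ωB97M-V/def2-TZVP//B3LYP-D3(BJ)/def2-SVP in the gas phase. The treatment of low modes is the next switch, and it brings a 7.9 kcal/mol barrier in free energy (low modes after Grimme, 1 atm) above the reactant at its lowest located minimum at ωB97M-V/def2-TZVP//B3LYP-D3(BJ)/def2-SVP in the gas phase. The standard state comes last. I note an 8.1 kcal/mol barrier in free energy (harmonic, 1 M) above the reactant at its lowest located minimum at ωB97M-V/def2-TZVP//B3LYP-D3(BJ)/def2-SVP in the gas phase. For the other treatment of low modes I note a 7.9 kcal/mol barrier in free energy (low modes after Grimme, 1 M) above the reactant at its lowest located minimum at ωB97M-V/def2-TZVP//B3LYP-D3(BJ)/def2-SVP in the gas phase. I also look at one of these moves at the level of the geometries. Going from electronic energy to free energy (harmonic, 1 M) at B3LYP-D3(BJ)/def2-SVP in the gas phase moves the barrier, counted from the reactant at its lowest located minimum, by 0.5 kcal/mol, which counts as about the same.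

Now I keep the geometries and swap the level. The barrier in electronic energy above the reactant at its lowest located minimum in the gas phase, always with the saddle point and the minima on both sides as optimised at B3LYP-D3(BJ)/def2-SVP, comes to 9.6 kcal/mol at B3LYP-D3(BJ)/def2-SVP, 8.5 kcal/mol at B3LYP/6-31G(d), 10.4 kcal/mol at M06-2X/def2-TZVP, 8.3 kcal/mol at ωB97X-D/6-311+G(d,p) and 7.6 kcal/mol at ωB97M-V/def2-TZVP. I take the shifts against the geometry's own level one at a time. Going from B3LYP-D3(BJ)/def2-SVP to B3LYP/6-31G(d)//B3LYP-D3(BJ)/def2-SVP, in electronic energy in the gas phase, lowers the barrier, counted from the reactant at its lowest located minimum, by 1.1 kcal/mol. Next, going from B3LYP-D3(BJ)/def2-SVP to M06-2X/def2-TZVP//B3LYP-D3(BJ)/def2-SVP, in electronic energy in the gas phase, moves the barrier, counted from the reactant at its lowest located minimum, by 0.8 kcal/mol, which counts as about the same. Then, going from B3LYP-D3(BJ)/def2-SVP to ωB97X-D/6-311+G(d,p)//B3LYP-D3(BJ)/def2-SVP, in electronic energy in the gas phase, lowers the barrier, counted from the reactant at its lowest located minimum, by 1.3 kcal/mol.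

That leaves the end of the path. The step shows a reaction energy of -3.0 kcal/mol in electronic energy between the minima at the two ends of the path at B3LYP-D3(BJ)/def2-SVP in the gas phase. The step gives a reaction energy of -9.5 kcal/mol in electronic energy between the minima at the two ends of the path at ωB97M-V/def2-TZVP//B3LYP-D3(BJ)/def2-SVP in the gas phase.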